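Notes to self on the azide and alkyne fork. Read the drawings. In `C[N:7]=[N+:5]=[N-:8]` the methyl group is on N7, N5 is the middle atom of the chain, and N8 at the other end has no substituent. In `c1coc(C[C:9]#[CH:3])n1` C3 at the end of the triple bond carries a hydrogen, while C9 carries a methylene group, and that methylene joins the oxazole ring at its carbon between oxygen and nitrogen. So each molecule has a substituted end and a bare one: N7 against N8, C9 against C3.

Two new carbon-nitrogen bonds must form to close a five-membered triazole ring, and there are two ways to pair the ends. One way is `C[N:7]=[N+:5]=[N-:8].c1coc(C[C:9]#[CH:3])n1>>C[n:7]1[n:5][n:8][c:9](Cc2ncco2)[cH:3]1`: N7-C3 forms, N8-C9 forms, and the product is `C[n:7]1[cH:3][c:9](Cc2ncco2)[n:8][n:5]1`. This is the substituted carbon at terminal nitrogen path, with the methylene arm on the ring carbon bonded to N8. The other way is `C[N:7]=[N+:5]=[N-:8].c1coc(C[C:9]#[CH:3])n1>>C[n:7]1[n:5][n:8][cH:3][c:9]1Cc1ncco1`: N7-C9 forms, N8-C3 forms, and the product is `Cn1nncc1Cc1ncco1`. This is the substituted carbon at substituted nitrogen path, with the methyl group and the methylene arm on neighbouring ring atoms. Both products hold the same ring, and only the placing of the two substituents differs.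

From these structures alone the forecaster reasoned that the oxazole ring would do little to the triple bond. It reasoned that the methylene would insulate the ring and leave the arm acting mostly as an alkyl group. It thought that orbital matching would do little to separate the two paths. With C9 at N7, the arm would stand beside the methyl group and should suffer a repulsion. With C9 at N8, the arm would meet only the bare nitrogen, and the methyl group would end up next to the unsubstituted C3. The forecaster expected that the substituted carbon at terminal nitrogen path would have the lower barrier. It reasoned that the insulating methylene and the methyl group on N7 would limit the gap between the barriers.

The setting, unless another is named: electronic energy, ωB97M-V/def2-TZVP//B3LYP-D3(BJ)/def2-SVP, the gas phase, with a barrier measured from the separated molecules. The blind forecast that the substituted carbon at terminal nitrogen path would have the lower barrier does not hold: the barrier in electronic energy above the separated molecules at ωB97M-V/def2-TZVP//B3LYP-D3(BJ)/def2-SVP in the gas phase on the substituted carbon at terminal nitrogen path, 19.2 kcal/mol, is higher than that on the substituted carbon at substituted nitrogen path, 17.6 kcal/mol. On the size of the gap, the blind forecast of 1.2 kcal/mol for the gap by which the substituted carbon at terminal nitrogen path would lie below the other, both barriers taken in electronic energy above the separated molecules at ωB97M-V/def2-TZVP//B3LYP-D3(BJ)/def2-SVP in the gas phase, came out 2.8 kcal/mol too large. In the comparison of the two saddle points, the barrier in electronic energy above the separated molecules at ωB97M-V/def2-TZVP//B3LYP-D3(BJ)/def2-SVP in the gas phase of the substituted carbon at substituted nitrogen path lies 1.6 kcal/mol below that of the substituted carbon at terminal nitrogen path. The substituted carbon at substituted nitrogen path is favoured over the substituted carbon at terminal nitrogen path, of the paths computed.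

What do the saddle points look like? Both transition states have the reacting atoms in a ring of five atoms. By bond order is meant the Wiberg bond order in the IAO basis, by charge the IAO charge, at B3LYP-D3(BJ)/def2-SVP. Begin with the bonds forming at N7 and N8 when C9 goes to N8: N7-C3 at the transition state of the substituted carbon at terminal nitrogen path, 2.18 Å, and N8-C9, 2.20 Å, are about the same. How far along are they? At the transition state of the substituted carbon at terminal nitrogen path, N7-C3 and N8-C9 are about equally far along. The other orientation pairs N8 with C3 and N7 with C9: N8-C3 at the transition state of the substituted carbon at substituted nitrogen path, 2.14 Å, is shorter than N7-C9, 2.21 Å. And the progress of the two bonds on that path? N8-C3 and N7-C9 are about equally far along at the transition state of the substituted carbon at substituted nitrogen path. As for position on the path, the transition state is early in both paths.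

Turning to charges, the two paths are about the same in the charge on N7 and the charge on N8, all at the transition state. The alkyne carbons carry their own numbers, with a charge of -0.19 e on C3 at the transition state of the substituted carbon at terminal nitrogen path beside a charge of -0.04 e on C9. The counterparts are a charge of -0.22 e on C3 at the transition state of the substituted carbon at substituted nitrogen path and a charge of -0.01 e on C9.

On the product side, the reaction energy in electronic energy between the separate, relaxed molecules of the two sides at ωB97M-V/def2-TZVP//B3LYP-D3(BJ)/def2-SVP in the gas phase on the substituted carbon at terminal nitrogen path, -78.0 kcal/mol, and that on the substituted carbon at substituted nitrogen path, -77.3 kcal/mol, are about the same. One check remains on the barriers, with the functional that made the geometries: the barrier in electronic energy above the separated molecules at B3LYP-D3(BJ)/def2-SVP in the gas phase on the substituted carbon at substituted nitrogen path, 10.9 kcal/mol, is lower than that on the substituted carbon at terminal nitrogen path, 13.6 kcal/mol.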